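Student: Everyone quotes "the barrier" of a reaction, but which number is that for this step?

Tutor: Begin with the structures as drawn: `Br[C:1]#[N+:4][O-:5].Cc1ccc(/[CH:3]=[CH:7]/C)cc1>>Cc1ccc([C@@H:3]2[O:5][N:4]=[C:1](Br)[C@H:7]2C)cc1`. On the left, C1 carries a bromine atom and is joined by a triple bond to N4. N4 bears the formal positive charge and is bonded to O5, which bears the formal negative charge. In the second partner, C3 carries a benzene ring, itself bearing a methyl group para to that attachment, and C7 carries a methyl group. C3 and C7 are joined by a double bond. On the right, C1 still has its bromine atom, C3 its benzene ring and C7 its methyl group, and the atoms C3, O5, N4, C1 and C7 make up a ring of five atoms. Two bonds form, C1-C7 and O5-C3. C7-C3 drops to a single bond, and C1-N4 is drawn as a double bond in the product.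

The step drawn here, read from left to right, is a 1,3-dipolar cycloaddition of a nitrile oxide to an alkene.

So what is open? How high is the saddle point between these two ends? How does that height change from one kind of energy to the next? And where does the step land?

We need a convention before any energy: unless something else is named, barriers are counted from the complex of the two partners and given in electronic energy, in the gas phase, at ωB97M-V/def2-TZVP//B3LYP-D3(BJ)/def2-SVP. The calculation gives this step a 15.5 kcal/mol barrier above the complex of the two partners, in electronic energy at ωB97M-V/def2-TZVP//B3LYP-D3(BJ)/def2-SVP in the gas phase. Now go through the kinds of energy in turn. With zero-point energy included, the same saddle point carries a 15.2 kcal/mol barrier above the complex of the two partners, in electronic energy with zero-point energy at ωB97M-V/def2-TZVP//B3LYP-D3(BJ)/def2-SVP in the gas phase. In enthalpy, the step comes with a 14.3 kcal/mol barrier above the complex of the two partners, in enthalpy at ωB97M-V/def2-TZVP//B3LYP-D3(BJ)/def2-SVP in the gas phase. Turning to free energy with harmonic modes, the step has a 17.4 kcal/mol barrier above the complex of the two partners, in free energy (harmonic, 1 atm) at ωB97M-V/def2-TZVP//B3LYP-D3(BJ)/def2-SVP in the gas phase. With the low modes treated after Grimme, the step has a 16.6 kcal/mol barrier above the complex of the two partners, in free energy (low modes after Grimme, 1 atm) at ωB97M-V/def2-TZVP//B3LYP-D3(BJ)/def2-SVP in the gas phase.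

One choice remains. The standard state of a free energy for dissolved species refers every species to a fixed molar concentration, whereas the gas convention refers it to a fixed pressure. On the molar standard state, the harmonic free energy gives the step a 17.4 kcal/mol barrier above the complex of the two partners, in free energy (harmonic, 1 M) at ωB97M-V/def2-TZVP//B3LYP-D3(BJ)/def2-SVP in the gas phase. With the low modes after Grimme on that standard state, the step has a 16.6 kcal/mol barrier above the complex of the two partners, in free energy (low modes after Grimme, 1 M) at ωB97M-V/def2-TZVP//B3LYP-D3(BJ)/def2-SVP in the gas phase.

Last, the landing point of the path. The step has a reaction energy that comes to -51.7 kcal/mol between the minima at the two ends of the path, in electronic energy at ωB97M-V/def2-TZVP//B3LYP-D3(BJ)/def2-SVP in the gas phase. It also has a reaction energy that comes to -41.4 kcal/mol between the minima at the two ends of the path, in electronic energy at B3LYP-D3(BJ)/def2-SVP in the gas phase.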